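Look first at the reaction as drawn for one of our two cases: `[Cl:5][C:3][Cl:9].CC(C)(c1ccc(Br)cc1)[C:7]#[CH:8]>>CC(C)(c1ccc(Br)cc1)[C:7]1=[CH:8][C@:3]1([Cl:5])[Cl:9]`. The carbene carbon C3 carries two chlorines. On the alkyne, C8 carries a hydrogen, and C7 carries a quaternary carbon with two methyl groups. Now look at the alkyne of the second case, `[CH:8]#[C:7]C(C)(C)OC(C)(C)C`. What has changed? One group on that quaternary carbon: a 4-bromophenyl group in one member, a tert-butoxy group in the other. You find it further off, on the carbon next to C7, and neither C7 nor C8 bears it directly. Two bonds form, C3-C7 and C3-C8.

What would you expect from the structures alone? The forecaster reasoned that the carbene would be the electron-poor partner. It expected anything that lowers the pi density at C7 and C8 to raise the barrier. The tert-butoxy oxygen was thought to pull strongly through the saturated bonds. The forecaster judged the 4-bromophenyl group to be a milder acceptor, and it thought the ring could offer some through-space help at C7. The forecaster concluded that the 4-bromophenyl member would have the lower barrier. The forecaster reasoned that a saturated carbon would damp this remote perturbation, and it guessed the gap on those grounds.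

Energies come next, and here energies are given in electronic energy at ωB97M-V/def2-TZVP//B3LYP-D3(BJ)/def2-SVP in the gas phase, unless something else is named, and a barrier is counted from the separated molecules. Take the order of the two members: the blind forecast that the 4-bromophenyl member would have the lower barrier holds: the barrier in electronic energy above the separated molecules at ωB97M-V/def2-TZVP//B3LYP-D3(BJ)/def2-SVP in the gas phase for the 4-bromophenyl member, 2.2 kcal/mol, is lower than that for the tert-butoxy member, 3.4 kcal/mol. The blind forecast of 1.2 kcal/mol for the gap by which the 4-bromophenyl member would lie below the other, both barriers taken in electronic energy above the separated molecules at ωB97M-V/def2-TZVP//B3LYP-D3(BJ)/def2-SVP in the gas phase, came out exactly right, which counts as a hit. Set side by side, the barrier in electronic energy above the separated molecules at ωB97M-V/def2-TZVP//B3LYP-D3(BJ)/def2-SVP in the gas phase of the tert-butoxy member lies 1.2 kcal/mol above that of the 4-bromophenyl member.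

What do the two transition states look like? By bond order is meant the Wiberg bond order in the IAO basis, by charge the IAO charge, at B3LYP-D3(BJ)/def2-SVP. The changed group stands on the carbon next to C7. You should ask about C3-C7, then C3-C8, and then the charges. Across the pair, the two members are about the same in the share of its change in bond order that C3-C8 has made, the share of its change in bond order that C3-C7 has made, the charge on C3, the charge on C8 and the charge on C7, all at the transition state. Within the second member, C3-C7 and C3-C8 are about equally far along at the transition state of the tert-butoxy member. As for the place along the path, the transition state is early in both members.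

Where does the step end? The calculation brings the 4-bromophenyl member to a reaction energy of -67.9 kcal/mol in electronic energy between the separate, relaxed molecules of the two sides at ωB97M-V/def2-TZVP//B3LYP-D3(BJ)/def2-SVP in the gas phase for the 4-bromophenyl member. The tert-butoxy member comes to a reaction energy of -68.9 kcal/mol in electronic energy between the separate, relaxed molecules of the two sides at ωB97M-V/def2-TZVP//B3LYP-D3(BJ)/def2-SVP in the gas phase for the tert-butoxy member.

And how do the barriers look at the level used for the geometries? The barrier in electronic energy above the separated molecules at B3LYP-D3(BJ)/def2-SVP in the gas phase for the tert-butoxy member, -1.0 kcal/mol, is higher than that for the 4-bromophenyl member, -3.1 kcal/mol.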